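`CC(C)(C)[C:9](/[CH:5]=[CH:4]\[CH3:8])=[O:3]`

The question is how high the barrier lies for moving hydrogen H8 from the methyl carbon C8 to the carbonyl oxygen O3 in four enones that differ in the group on C9, and which other quantities vary with that group.

Start with the tert-butyl member, `C/C=C\C(=O)C(C)(C)C`, whose labelled form is `CC(C)(C)[C:9](/[CH:5]=[CH:4]\[CH3:8])=[O:3]`. C9 bears the carbonyl oxygen O3, the alkene carbon C5 and the tert-butyl group. C5 is double bonded to C4, C4 carries the methyl carbon C8, and H8 is one of the hydrogens on C8. H8 starts on C8 and ends on O3, and the chain between those two atoms runs through C4, C5 and C9. The step as drawn for this member is `CC(C)(C)[C:9](/[CH:5]=[CH:4]\[CH3:8])=[O:3]>>CC(C)(C)/[C:9](=[CH:5]/[CH:4]=[CH2:8])[OH:3]`. The same atoms react in every member: H8-O3 forms and H8-C8 breaks. Along the chain, C8-C4 rises to a double bond, C4-C5 drops to a single bond, C5-C9 rises to a double bond and C9-O3 drops to a single bond, which gives a dienol.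

The other three reactants are `[CH3:8]/[CH:4]=[CH:5]\[C:9](=[O:3])C#N`, `[CH3:8]/[CH:4]=[CH:5]\[C:9](=[O:3])c1ccc([N+](=O)[O-])cc1` and `[CH3:8]/[CH:4]=[CH:5]\[C:9](=[O:3])c1ccccc1`, the cyano, 4-nitrophenyl and phenyl members. In all four the varied group is bonded to C9, the carbon that holds O3, and it stands at the opposite end of the chain from C8. By what C9 is joined to, the members fall into three groups. Two members join C9 to a ring carbon of a benzene ring: the phenyl member has a bare ring, and the 4-nitrophenyl member has a nitro group on the ring carbon para to C9. The cyano member joins C9 to a carbon that is triple bonded to nitrogen. The tert-butyl member joins C9 to a saturated carbon that bears three methyl groups.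

From these structures the forecaster reasoned that the barrier would follow how the group on C9 tunes the carbonyl and the developing enol. The forecaster argued that a group able to pull electron density through the forming C5-C9 double bond would stabilise the transition structure and the dienol relative to the ketone. The forecaster expected that the cyano member would have the lowest barrier because its group would be the strongest acceptor conjugated directly to C9. The forecaster reasoned that the 4-nitrophenyl member would come next because its ring would withdraw with the effect diluted by distance. The forecaster expected that the phenyl member would be third because the plain ring would conjugate and withdraw only weakly. The forecaster judged that the tert-butyl member would be highest because its group would release electrons and give the developing enol no conjugative help.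

Now the energies. The level is ωB97M-V/def2-TZVP//B3LYP-D3(BJ)/def2-SVP in the gas phase, the energies are given in electronic energy and a barrier is counted from the reactant at its lowest located minimum, unless something else is named. On the barriers themselves, the blind forecast that the barriers would rise in the order the cyano member, the 4-nitrophenyl member, the phenyl member and the tert-butyl member stays open: the calculation does not settle it: in rising order of the barrier in electronic energy above the reactant at its lowest located minimum at ωB97M-V/def2-TZVP//B3LYP-D3(BJ)/def2-SVP in the gas phase: the 4-nitrophenyl member, 30.0 kcal/mol, and the phenyl member, 30.4 kcal/mol, and the cyano member, 30.5 kcal/mol, and the tert-butyl member, 30.5 kcal/mol, about the same. The series spans a range of 0.5 kcal/mol between the lowest and the highest value of the barrier in electronic energy above the reactant at its lowest located minimum at ωB97M-V/def2-TZVP//B3LYP-D3(BJ)/def2-SVP in the gas phase in the series. The two ring-bearing members also have a barrier for the 4-nitrophenyl member of 26.9 kcal/mol in electronic energy above the reactant at its lowest located minimum at B3LYP-D3(BJ)/def2-SVP in the gas phase and a barrier for the phenyl member of 27.4 kcal/mol in electronic energy above the reactant at its lowest located minimum at B3LYP-D3(BJ)/def2-SVP in the gas phase. The remaining two have a barrier for the cyano member of 27.6 kcal/mol in electronic energy above the reactant at its lowest located minimum at B3LYP-D3(BJ)/def2-SVP in the gas phase and a barrier for the tert-butyl member of 28.0 kcal/mol in electronic energy above the reactant at its lowest located minimum at B3LYP-D3(BJ)/def2-SVP in the gas phase. All four span a range of 1.1 kcal/mol between the lowest and the highest value of the barrier in electronic energy above the reactant at its lowest located minimum at B3LYP-D3(BJ)/def2-SVP in the gas phase in the series.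

Which other quantity varies from member to member? The reaction energy comes next. In rising order of the reaction energy in electronic energy between the reactant and the product, each at its lowest located minimum at ωB97M-V/def2-TZVP//B3LYP-D3(BJ)/def2-SVP in the gas phase: the cyano member, 5.7 kcal/mol; the 4-nitrophenyl member, 8.9 kcal/mol, and the tert-butyl member, 9.5 kcal/mol, and the phenyl member, 9.9 kcal/mol, about the same.

How far has the transfer come at the transition state? The bond orders are of Wiberg's kind, in the IAO basis, at B3LYP-D3(BJ)/def2-SVP. The optimised structures show 1.27 Å for H8-O3 and 1.38 Å for H8-C8 at the transition state of the cyano member and 1.26 Å for H8-O3 and 1.38 Å for H8-C8 at the transition state of the 4-nitrophenyl member. The other two show 1.25 Å for H8-O3 and 1.39 Å for H8-C8 at the transition state of the tert-butyl member and 1.25 Å for H8-O3 and 1.39 Å for H8-C8 at the transition state of the phenyl member.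

The same question in bond orders starts with the phenyl member: H8-O3 stands at 51% of its change in bond order, and H8-C8 stands at 55% of its change in bond order. H8-C8 and H8-O3 are about equally far along at the transition state of the phenyl member. The 4-nitrophenyl member comes next, where H8-O3 stands at 50% of its change in bond order at the transition state of the 4-nitrophenyl member, while H8-C8 stands at 55% of its change in bond order. At the transition state of the 4-nitrophenyl member, H8-C8 and H8-O3 are about equally far along. For the tert-butyl member, H8-O3 stands at 50% of its change in bond order at the transition state of the tert-butyl member, and H8-C8 stands at 55% of its change in bond order. H8-C8 and H8-O3 are about equally far along at the transition state of the tert-butyl member. The cyano member has its own pair of values: H8-O3 stands at 49% of its change in bond order at the transition state of the cyano member, and H8-C8 stands at 55% of its change in bond order. The transition state is central in all four members.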